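`CN(C)[C:7](=[CH2:4])[O:1][CH2:9]/[CH:2]=[CH:8]/C(F)F`

A: Two bonds carry this step. C4-C8 forms, and O1-C9 breaks. The starting material is `CN(C)[C:7](=[CH2:4])[O:1][CH2:9]/[CH:2]=[CH:8]/C(F)F`, and the product is `CN(C)[C:7]([CH2:4][C@@H:8](C(F)F)[CH:2]=[CH2:9])=[O:1]`.

B: Walk me round the atoms between those two bonds.

A: C4 is the methylene end of the double bond to C7. C7 also bears the dimethylamino group and O1. O1 is tied to the methylene C9, C9 to C2, and C2 is doubly bonded to C8, which carries the difluoromethyl group. C4-C7 drops to a single bond, and C7-O1 rises to a double bond. On the other side C2-C8 drops to a single bond, and C9-C2 rises to a double bond.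

B: So O1 ends up as the oxygen of an amide carbonyl, and C8 becomes a stereocentre next to a vinyl group. What shape does the saddle point take?

A: In the optimised transition state the reacting atoms form a ring of six atoms, C4, C7, O1, C9, C2 and C8, and its shape is a boat. Saddle point and minima were all optimised at B3LYP-D3(BJ)/def2-SVP in the gas phase.

B: Then the open questions concern energy. How high is the barrier at the level of the geometries? What do the other two levels make of the same stationary points? And what reaction energy does each of them assign?

A: The convention comes ahead of any value: energies are given in electronic energy at B3LYP-D3(BJ)/def2-SVP in the gas phase, unless something else is named, and a barrier is counted from the reactant at its lowest located minimum.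

B: Barriers, then.

A: For the climb to the boat, with the saddle point and the minima on both sides kept as optimised at B3LYP-D3(BJ)/def2-SVP, the barrier in electronic energy above the reactant at its lowest located minimum in the gas phase comes to 19.7 kcal/mol at B3LYP-D3(BJ)/def2-SVP, 22.3 kcal/mol at PBE0-D3(BJ)/def2-SVP and 26.1 kcal/mol at ωB97X-D/6-311+G(d,p).

B: And the way from reactant to amide?

A: At the level of the geometries the calculation finds a -34.9 kcal/mol reaction energy in electronic energy between the separate, relaxed molecules of the two sides at B3LYP-D3(BJ)/def2-SVP in the gas phase. The single points at the second level yield a -36.1 kcal/mol reaction energy in electronic energy between the separate, relaxed molecules of the two sides at PBE0-D3(BJ)/def2-SVP//B3LYP-D3(BJ)/def2-SVP in the gas phase. For the third level the result is a -36.6 kcal/mol reaction energy in electronic energy between the separate, relaxed molecules of the two sides at ωB97X-D/6-311+G(d,p)//B3LYP-D3(BJ)/def2-SVP in the gas phase.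

B: Now set each barrier against the one at the level of the geometries, in the same order.

A: For the second level, in electronic energy in the gas phase, the change from B3LYP-D3(BJ)/def2-SVP to PBE0-D3(BJ)/def2-SVP//B3LYP-D3(BJ)/def2-SVP raises the barrier, counted from the reactant at its lowest located minimum, by 2.6 kcal/mol.

B: And the third?

A: There, in electronic energy in the gas phase, the change from B3LYP-D3(BJ)/def2-SVP to ωB97X-D/6-311+G(d,p)//B3LYP-D3(BJ)/def2-SVP raises the barrier, counted from the reactant at its lowest located minimum, by 6.4 kcal/mol.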